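Student: When these two molecules meet, which new bond gets going first, and how high is the climb?

Tutor: Let us begin with the drawing and take it slowly: `O=[C:1]=[C:4](F)F.C1CC1[C:3]#[CH:9]>>O=[C:1]1[C:4](F)(F)[C:3](C2CC2)=[CH:9]1`. Partner A is `O=[C:1]=[C:4](F)F`, which bears C1 and C4, and partner B is `[CH:9]#[C:3]C1CC1`, which bears C3 and C9. Look at what sits on each reacting atom. C1 carries the oxygen through a double bond and is doubly bonded to C4 as well. C4 carries two fluorine atoms. On the other side, C3 carries the cyclopropyl group, while C9 stands at the end of the triple bond and carries one hydrogen. The two ends of partner A therefore differ, and so do the two ends of partner B.

The step drawn here, read from left to right, is a [2+2] cycloaddition of a ketene with an alkyne to a cyclobutenone.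

Now count the changes in the drawing. C4-C3 forms, and C1-C9 forms. The product holds a four-membered ring. C4-C1 drops to a single bond, and C9-C3 drops to a double bond. The oxygen, the two fluorine atoms and the cyclopropyl group stay on the atoms that carried them at the start.

Several questions remain open. Do the two new bonds grow evenly? Which partner supplies the electrons? Where on the path does the saddle point lie, and how high is it?

Take the geometry of the saddle point. The optimised structure has lengths of 2.90 Å for C4-C3 and 1.99 Å for C1-C9 at the transition state. For comparison, the finished ring has a C4-C3 distance of 1.52 Å at the product end of the path and a C1-C9 distance of 1.49 Å.

Next comes the bonding itself. Bond orders are Wiberg bond orders in the IAO basis and charges are IAO charges, at B3LYP-D3(BJ)/def2-SVP. How far has each new bond come at the saddle point? C1-C9 has made 32% of its change in bond order at the transition state, while C4-C3 has made 6% of its change in bond order. The two bonds of the starting molecules show C4-C1 with a bond order of 1.52 and C9-C3 with a bond order of 2.46. The saddle point is early. That brings us to your first question: along the path C1-C9 changes before C4-C3, and the path runs in two stages through a single transition state, with no minimum between them.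

Which partner supplies the electrons? There are two possible pairings of frontier orbitals to compare. The gap from the HOMO of partner B to the LUMO of partner A at B3LYP-D3(BJ)/def2-SVP, 4.1 eV, is smaller than the gap from the HOMO of partner A to the LUMO of partner B at B3LYP-D3(BJ)/def2-SVP, 7.5 eV. The charge on each partner speaks to the same question: partner B has given up 0.26 e of charge at the transition state, and partner A has taken up 0.26 e of charge at the transition state.

Now for your second question, the height of the climb. Unless something else is named, an energy here is an electronic energy at ωB97M-V/def2-TZVP on geometries from B3LYP-D3(BJ)/def2-SVP in the gas phase and a barrier is counted from the complex of the two partners. The calculation gives a barrier of 7.8 kcal/mol above the complex of the two partners, in electronic energy at ωB97M-V/def2-TZVP//B3LYP-D3(BJ)/def2-SVP in the gas phase.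

And where does the step end, once the ring has closed? Past the saddle point comes a reaction energy of -71.4 kcal/mol between the minima at the two ends of the path, in electronic energy at ωB97M-V/def2-TZVP//B3LYP-D3(BJ)/def2-SVP in the gas phase.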